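`CC(=O)[C:7]#[N+:6][O-:9].CC[C:2]#[C:4]C(=O)OC`

Two bonds have to be made: C7-C2 forms and O9-C4 forms. They join `CC(=O)[C:7]#[N+:6][O-:9]` to `CC[C:2]#[C:4]C(=O)OC`, and no bond of either molecule is broken outright. C7 carries the acetyl group, C2 the ethyl group and C4 the ester group. C7, N6 and O9 of one molecule meet C2 and C4 of the other, so the reacting atoms form a ring of five atoms at the transition state, and the product `CCc1c(C(C)=O)noc1C(=O)OC` keeps that ring.

How high is the saddle point, and what does that question mean when one stationary point can be quoted in several ways? A convention is needed before any value: the level is ωB97M-V/def2-TZVP//B3LYP-D3(BJ)/def2-SVP in the gas phase and the energies are given in electronic energy, unless something else is named; a barrier is counted from the separated molecules. Under it the calculation gives a barrier in electronic energy above the separated molecules at ωB97M-V/def2-TZVP//B3LYP-D3(BJ)/def2-SVP in the gas phase that comes to 12.9 kcal/mol.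

What does the kind of energy do to this value? At the level of the geometry, going from electronic energy to electronic energy with zero-point energy at B3LYP-D3(BJ)/def2-SVP in the gas phase moves the barrier, counted from the separated molecules, by 0.6 kcal/mol, which counts as about the same. Likewise, going from electronic energy to enthalpy at B3LYP-D3(BJ)/def2-SVP in the gas phase moves the barrier, counted from the separated molecules, by 0.2 kcal/mol, which counts as about the same. The next kind is the free energy, where going from electronic energy to free energy (harmonic, 1 atm) at B3LYP-D3(BJ)/def2-SVP in the gas phase raises the barrier, counted from the separated molecules, by 14.4 kcal/mol. With the single-point energies the same saddle point has a barrier in free energy (harmonic, 1 atm) above the separated molecules at ωB97M-V/def2-TZVP//B3LYP-D3(BJ)/def2-SVP in the gas phase that comes to 27.3 kcal/mol.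

The treatment of low modes after Grimme places the entropy of each vibration between that of a harmonic oscillator and that of a free rotor, closer to the rotor the softer the vibration is, while zero-point energy and enthalpy stay harmonic. With it the result is a barrier in free energy (low modes after Grimme, 1 atm) above the separated molecules at ωB97M-V/def2-TZVP//B3LYP-D3(BJ)/def2-SVP in the gas phase that comes to 27.6 kcal/mol. Changing the standard state as well leads to a barrier in free energy (low modes after Grimme, 1 M) above the separated molecules at ωB97M-V/def2-TZVP//B3LYP-D3(BJ)/def2-SVP in the gas phase that comes to 25.7 kcal/mol.

From where is the barrier counted? The two molecules form a complex on the way to the saddle point, and this complex is a second possible zero. Counted from there, the computed value is a barrier in electronic energy above the complex of the two partners at ωB97M-V/def2-TZVP//B3LYP-D3(BJ)/def2-SVP in the gas phase that comes to 20.8 kcal/mol. The free energy from that zero is a barrier in free energy (harmonic, 1 atm) above the complex of the two partners at ωB97M-V/def2-TZVP//B3LYP-D3(BJ)/def2-SVP in the gas phase that comes to 21.7 kcal/mol. How far apart do the two zeros lie at the level of the geometry? There, counted from the complex of the two partners the barrier in electronic energy at B3LYP-D3(BJ)/def2-SVP in the gas phase is 11.0 kcal/mol higher than counted from the separated molecules. The depth of the complex is no sharp number here: in a double-zeta basis close partners borrow each other's basis functions, and that lowers both the complex and the transition state by a few kcal/mol against the separated molecules.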